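As drawn in `C[C@@H:2]1[CH:9]=[C:7](C2CC2)[CH2:6][N:5]=[N:8]1>>C/[CH:2]=[CH:9]\[C:7](C1CC1)=[CH2:6].[N:5]#[N:8]`, a methyl group and one hydrogen sit on C2, a stereogenic carbon bonded to N8 and to C9. Two hydrogens sit on C6, which is bonded to N5 and to C7. C7 bears a cyclopropyl group, and C9, the neighbour of C2, bears one hydrogen. The reactant is a neutral six-membered ring in which two adjacent nitrogen atoms are joined by a double bond, with one carbon-carbon double bond opposite them. The reaction opens this ring at its two carbon-nitrogen bonds: C2-N8 breaks and C6-N5 breaks. N5 and N8 leave as dinitrogen, where the N5-N8 bond is a triple bond. In the hydrocarbon product, C2-C9 rises to a double bond, drawn in the (Z) form, and C2 is no longer stereogenic. C7-C6 rises to a double bond, with C6 now a methylene end. C9-C7 drops to a single bond, and this bond links the two new double bonds in an open chain.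

A card (a summary in numbers, counted over reactions of one class) of this reaction's class rests on 48 reactions that we have computed ourselves; each is, as drawn, a retro-Diels-Alder loss of dinitrogen from a 3,6-dihydropyridazine to a diene; all of them start from a 3,6-dihydropyridazine with groups beside nitrogen and on the double bond; the card takes, of each reaction, the path that forms the new stereogenic double bond in the (Z) form. A barrier counts from the minimum at the reactant end of the path; all energies are electronic, at ωB97M-V/def2-TZVP//B3LYP-D3(BJ)/def2-SVP in the gas phase. The card's barriers have a median of 14.0 kcal/mol; eight of ten lie between 11.0 kcal/mol and 16.7 kcal/mol. Tried on its own members, each left out in turn, the median of the others misses the calculated barrier by 2.1 kcal/mol on the mean; 40% of these estimates lie within two kcal/mol. Estimated from the other members alone, this reaction's barrier is 14.0 kcal/mol. For this reaction the calculation gives a barrier of 17.1 kcal/mol. Among the card's barriers this one lies over the upper end of the span that holds eight of ten. The estimate is 3.1 kcal/mol too low; this miss is larger than the card's mean error, 2.1 kcal/mol. Of the two breaking bonds the card counts, in each reaction, the shorter and the longer; at the saddle point, for the shorter breaking bond (C2-N8 here) the card's middle eight tenths run from 1.71 Å to 1.84 Å, the card's estimate is 1.80 Å, the calculated length 1.84 Å; for the longer breaking bond (C6-N5 here) the card's middle eight tenths run from 1.85 Å to 1.97 Å, the card's estimate is 1.88 Å, the calculated length 1.89 Å.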